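Read the drawing before anything else: `c1c[c:5](c(cc1C=C1C(OC(c2ccccc2)OC1=O)=O)Br)[O-:4].[CH3:6][Br:3]>>O1C(OC(C(C1=O)=Cc1cc[c:5]([O:4][CH3:6])c(Br)c1)=O)c1ccccc1.[Br-:3]`. In the substrate the negatively charged oxygen O4 sits on ring carbon C5, and the ring carbon next to C5 carries a bromine. In the bromomethane, C6 is a methyl carbon, and Br3 is the one heavy atom on it. The substrate's far side stands the same in the product: a six-membered ring with two carbonyl groups and two ring oxygens, a phenyl group on the carbon between those oxygens, and a carbon-carbon double bond out to the bromine-bearing aryl ring. In the reaction as drawn, O4-C6 forms and C6-Br3 breaks. As drawn, the step is an SN2 attack on an alkyl halide by an aryloxide.

How high is this step? And which figure do I write in my notebook, when one saddle point can be quoted as several numbers? Throughout, barriers start from the isolated molecules, in gas-phase electronic energy, except where stated. OrbMol v2 (a neural network potential) gave energies and coordinates. On that footing the step carries a barrier of 12.5 kcal/mol, in electronic energy, above the isolated molecules. One initial conformer lies behind the barrier.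

What happens to that figure when the kind of energy changes? The treatment of low modes after Grimme gives each vibration an entropy between that of a harmonic oscillator and that of a free rotor, closer to the rotor the softer the vibration, while zero-point energy and enthalpy stay harmonic. Free energy (Grimme's treatment of low modes, 298 K, 1 atm) instead of electronic energy lifts the barrier measured from the separate molecules by 12.7 kcal/mol. The step now stands at a barrier of 25.2 kcal/mol, in free energy, above the separated molecules.

What happens when the zero changes? The two partners can be taken apart from each other, or as the pair they form. Taking the pair, this step shows a barrier of 19.1 kcal/mol, in electronic energy, above the complex of the two partners. The electronic barrier is 6.6 kcal/mol higher from the complex of the two partners than from the isolated molecules. The same saddle point, on the same pair, also has a barrier of 21.9 kcal/mol, in free energy, above the complex of both partners. The potential aims to copy ωB97M-V/def2-TZVPD.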